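`C/[C:7](O)=[CH:3]\[CH:6]=[O:8]`

Which bonds have to be made and broken among C7, C3, C6 and O8 in `C/[C:7](O)=[CH:3]\[CH:6]=[O:8]>>C[C:7]1(O)[O:8][CH:6]=[CH:3]1`? The steps of one class all share one pattern of changing bonds between the same elements; in this step a carbon-oxygen bond forms, a carbon-carbon single bond becomes a double bond, a carbon-carbon double bond becomes a single bond and a carbon-oxygen double bond becomes a single bond; the members are steps that start from one molecule, taken from a public data set and computed anew. For the class it counts which bonds change and which of them share an atom, nothing else in the molecule; no member has more than 8 non-hydrogen atoms.

Where do these changes fall on the labelled atoms? C7-O8 forms, between the carbon that bears the hydroxy group and the oxygen of the aldehyde group. C7-C3 drops to a single bond, C6-C3 rises to a double bond, and C6-O8 drops to a single bond.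

What does the reactant hold at these atoms? It is an open chain of four carbons with O8 at one end. C7 bears a methyl group and a hydroxy group, C3 bears a hydrogen, and C6 bears a hydrogen and O8. The carbon-carbon double bond lies between C7 and C3, and the carbon-oxygen double bond lies between C6 and O8.

Which atoms make up the saddle point's ring? There the reacting atoms C7, C3, C6 and O8 form a ring of four atoms.

What is new in the product? It contains a four-membered ring of three carbons and one oxygen. C7 is now a saturated ring carbon that bears the methyl and hydroxy groups, O8 is the ring oxygen, and the new carbon-carbon double bond lies in the ring.

B3LYP-D3(BJ)/def2-SVP, gas phase, for energies, geometries and harmonic frequencies alike; in this class one molecule passes through the saddle point, and both barriers count from the minimum at the reactant end of the path. The energy that vibrations keep at absolute zero, the zero-point energy, differs between starting point and saddle point: that difference is added to the electronic barrier. This step has an electronic barrier of 41.4 kcal/mol; with zero-point energy it stands at 40.6 kcal/mol: a correction of -0.8 kcal/mol. Counted over 108 of the class's steps, the correction has a median of -0.9 kcal/mol; the middle four fifths reach from -1.6 kcal/mol to -0.3 kcal/mol; the step told here lies inside that range. To estimate a further step of this class, take 0.9 kcal/mol off its electronic barrier and expect to be within 0.7 kcal/mol, as for at least four in five counted steps. For this step the median correction gives 40.5 kcal/mol, the computed barrier 40.6 kcal/mol: a gap of 0.1 kcal/mol, inside the margin.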